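Let us put on the board what the forecaster could see, and what it could not. It had the two drawn structures, the list of bonds that change, the level and the medium. It had no energy, no length and no bond order. The reactant is `C=C/C=C(\C=C)C1OCCO1`, with labels `C1COC(/[C:5](=[CH:1]/[CH:7]=[CH2:9])[CH:8]=[CH2:2])O1`. A chain of six carbons runs from C9 through C7, C1, C5 and C8 to C2, and C5 carries the dioxolane ring, a five-membered acetal. The product is `[CH:7]1=[CH:1][C:5](C2OCCO2)=[CH:8][CH2:2][CH2:9]1`. The two ends of the chain are joined, so a six-membered carbocycle closes. C9-C2 forms. C7-C1 rises to a double bond, and C5-C8 rises to a double bond. C9-C7 drops to a single bond, C1-C5 drops to a single bond, and C8-C2 drops to a single bond.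

Now the reasoning from the structures alone. The forecaster reasoned that a pi bond is traded for a sigma bond, so that the closure should release energy. It expected an appreciable climb all the same, since the chain would have to twist out of its extended conjugation to bring its ends near each other. The forecaster judged the acetal group to be remote from the two closing ends, and it thought that this group would neither speed nor slow the closure by much. For the geometry, the forecaster argued that the cyclic arrangement would be reached while the ends still stand well apart, so the new bond should be long there. From the release of energy and the long new bond, the forecaster concluded that the transition state would be early.

We turn to the calculation, and we start with geometry. The optimised saddle point has a single imaginary frequency of 560i cm-1, and the path runs in one stage. The closing contact shows C9-C2 at 2.27 Å at the transition state, against C9-C2 at 1.53 Å at the product end of the path. On that distance, the blind forecast of 2.20 Å for C9-C2 at the transition state came out 0.07 Å too short, which counts as a hit.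

Before we write an energy on the board we fix the convention: unless something else is named, an energy here is an electronic energy at ωB97M-V/def2-TZVP on geometries from B3LYP-D3(BJ)/def2-SVP in the gas phase, and a barrier is counted from the reactant at its lowest located minimum. The climb comes out as a barrier of 29.7 kcal/mol in electronic energy above the reactant at its lowest located minimum at ωB97M-V/def2-TZVP//B3LYP-D3(BJ)/def2-SVP in the gas phase. The blind forecast of 28.0 kcal/mol for the barrier in electronic energy above the reactant at its lowest located minimum at ωB97M-V/def2-TZVP//B3LYP-D3(BJ)/def2-SVP in the gas phase came out 1.7 kcal/mol too low, which counts as a hit. For the whole step the calculation finds a reaction energy in electronic energy between the separate, relaxed molecules of the two sides at ωB97M-V/def2-TZVP//B3LYP-D3(BJ)/def2-SVP in the gas phase that comes to -20.9 kcal/mol.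

What remains is how far the six bonds have come at the top. A word on the quantities we use: the bond orders are of Wiberg's kind, in the IAO basis and the charges are IAO charges, at B3LYP-D3(BJ)/def2-SVP. For the new bond we read a bond order of 0.42 for C9-C2 at the transition state, and C9-C2 has covered 41% of the way to its product bond order. The two bonds on their way to double show a bond order of 1.43 for C7-C1 and a bond order of 1.39 for C5-C8. The three bonds on their way to single show a bond order of 1.48 for C9-C7, a bond order of 1.40 for C1-C5 and a bond order of 1.49 for C8-C2. As for where the saddle point sits along the path, the blind forecast that the transition state would be early does not hold: this is a central transition state.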